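Every bond survives the step, and the start and the end of each molecule carry the same drawing. The step, each time, is a biaryl-type turn through the plane. Each axis is a single bond between rings, and the groups on its flanks are the first things to read from a structure. Compound P, `c1cc[cH:3][c:4](-[n:9]2[c:8](cc(/C=C3/NC(C)=C(C(=O)O)C3=O)[c:1]2C)[CH3:2])[c:5]1[C:6](F)(F)F`, joins N9 of a pyrrole ring to C4 of a benzene ring. The neural network potential OrbMol v2 gave both energies and geometries. Away from the axis, the pyrrole ring carries, through a methine bridge, a nitrogen-containing ring with a ketone and a carboxylic acid. Of the four atoms beside the axis of compound P, C5 bears a trifluoromethyl group, C3 bears a hydrogen, C8 bears a methyl group and C1 bears a methyl group. Going through the plane brings C8 of compound P past C3 and C1 past C5, and a turn about C5-C6 of compound P comes with the motion. At the transition state the twist of one ring against the other of compound P comes to 17°; it is about 85° in the first minimum and about 85° in the second minimum. At the saddle point, where C8 of compound P meets C3, H2···H3 is down to 1.91 Å.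

Compound Q, `O[c:15]1cc(c[cH:17][c:14]1-[c:11]1[o:12]c2cc(ccc2[c:13]1C=[O:16])O)O`, joins C11 of a benzofuran ring to C14 of a benzene ring, and O16 ends the aldehyde on C13. Next to the axis of compound Q, O12 is bare, C13 bears an acyl carbon, C17 bears a hydrogen and C15 bears a hydroxy group. At the saddle point C13 of compound Q faces C17 and O12 faces C15. The twist about C11-C14 of compound Q goes from about 50° in the first minimum to 0° at the transition state and to about 50° in the second minimum. Where C13 of compound Q passes C17, O16···H17 closes to 1.95 Å at the transition state. The potential imitates ωB97M-V/def2-TZVPD.

Compound R, `CC(CNC(c1n[c:18]([C:19](N2[C@@H](C)CCCC2)=O)[c:20]([s:22]1)-[c:21]1[c:23](cc(NCC(C)(C)C)n[cH:25]1)C(F)(F)F)=O)(C)O`, joins C20 of a thiazole ring to C21 of a pyridine ring. The thiazole ring also carries an amide with a hydroxy-bearing side chain, and C19 belongs to an amide whose nitrogen sits in a piperidine ring, while the pyridine ring holds an amine with a neopentyl group. Next to the axis of compound R, S22 is bare, C18 bears an acyl carbon, C25 bears a hydrogen and C23 bears a trifluoromethyl group. At the saddle point C18 of compound R faces C25 and S22 faces C23. The twist of one ring against the other of compound R is about 55° in the first minimum, 1° at the transition state and about 70° in the second minimum. At the transition state, where C18 of compound R meets C25, C19···H25 is down to 2.14 Å, and a turn about C19-C18 of compound R comes with the motion. One transition state was located in each molecule, and others may exist.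

With these neighbours in view, how do the barriers of the molecules rank against one another? Barriers start from the starting minimum, in gas-phase electronic energy. The paths cross a saddle point 38.4 kcal/mol above the start for compound P and a saddle point 2.7 kcal/mol above the start for compound Q. The remaining path crosses a saddle point 8.6 kcal/mol above the start for compound R. Each barrier comes from one starting conformer only. The end of compound P lies at 0.0 kcal/mol against the start, which counts as level, and end minus start of compound Q comes to 0.0 kcal/mol, and the two count as level. These molecules differ in more than the groups beside the axis. The end of compound R lies 1.2 kcal/mol above the start. The barriers rise in the order compound Q, compound R, compound P.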